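The bonds that have to be made, and those that have to give up order, carry their atom labels in the reaction as drawn, `[CH:6]#[N+:2][S-:1].c1ccc([C:7]2=[CH:8]CCC2)nc1>>c1ccc([C@:7]23CCC[C@H:8]2[S:1][N:2]=[CH:6]3)nc1`. Two bonds form, C6-C7 and S1-C8. C6-N2 drops to a double bond, and C7-C8 drops to a single bond. Every pair of atoms linked in the reactants stays linked in the product, so nothing comes apart.

One partner, `[CH:6]#[N+:2][S-:1]`, is a nitrile sulfide: a chain of three heavy atoms with C6 at one end, bearing a hydrogen, N2 in the centre with a formal positive charge, and S1 at the other end with a formal negative charge. The other partner, `[CH:8]1=[C:7](c2ccccn2)CCC1`, is a cyclopentene whose ring double bond joins C7 and C8. C7 carries a pyridyl group, attached through the ring carbon next to the ring nitrogen, and C8 carries a hydrogen. The two ends of the chain meet the two ends of that double bond: C6 pairs with C7, the carbon with the pyridyl group, and S1 pairs with C8, the carbon with the hydrogen. N2 takes on no new partner and stays between S1 and C6. The pyridyl ring holds no labelled atom and is drawn unchanged on both sides.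

The product, `[CH:6]1=[N:2][S:1][C@@H:8]2CCC[C@:7]12c1ccccn1`, holds a five-membered ring of one sulfur, one nitrogen and three carbons, fused to the five-membered carbocycle that the alkene brought along. In the product C6 keeps its hydrogen and its double bond to N2, C7 carries no hydrogen and has four carbon neighbours, and C8 has sulfur, two carbons and its hydrogen around it. The formal charges of the chain have no counterpart in the product as drawn, and C7 and C8 are drawn as stereocentres.

Energies are electronic, at B3LYP-D3(BJ)/def2-SVP; the barrier is counted from the complex of the two partners; each number in a solvent rests on single points at the gas-phase geometries and is set against the gas phase; 0.5 kcal/mol or less counts as about the same. The calculation gives this step a barrier of 13.0 kcal/mol in the gas phase. The conductor-like model leaves the barrier unchanged to the tenth of a kcal/mol in acetonitrile and lowers it by 0.1 kcal/mol in toluene: both count as about the same as in the gas phase. SMD lowers the barrier by 0.3 kcal/mol in acetonitrile and raises it by 0.5 kcal/mol in toluene: both count as about the same as in the gas phase. For toluene SMD leaves the barrier 0.6 kcal/mol above the conductor-like model's, the larger of the two gaps between the models. By charge is meant the IAO charge. The labelled atoms are S1, N2 and C6 of the nitrile sulfide and C7 and C8 of the cyclopentene ring; at them C6-C7 and S1-C8 form, C6-N2 drops to a double bond and C7-C8 drops to a single bond. The labelled atoms bear about as much charge, whatever its sign, at the transition state as at the reactant end of the path. In every 100 steps computed alike whose labelled atoms bear about as much charge, signs aside, at the transition state, acetonitrile in the conductor-like model lowers the barrier in 47, raises it in 18 and leaves it about the same in 35: this step belongs to the 35 with about the same barrier; in SMD acetonitrile leaves this step's barrier about the same.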